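Groups at the reacting atoms first, read off `FC(F)(F)[C:5]1=[C:7](C(F)(F)F)[C@:6]2(C3CC3)O[C@H:3]1[CH:8]=[CH:2]2>>FC(F)(F)[c:5]1[c:7](C(F)(F)F)[c:6](C2CC2)o[cH:3]1.[CH:2]#[CH:8]`: C6 carries a cyclopropyl group, C3 a hydrogen, and C2 and C8 a hydrogen each, while next door C7 and C5 each carry a trifluoromethyl group. As drawn, from left to right, this step is a retro-Diels-Alder loss of an alkyne from a 7-oxanorbornadiene to a furan.

The reactant is one bicyclic molecule with C6 and C3 as its bridgeheads. Three links join these two atoms: the oxygen atom, the pair C7 and C5 with a double bond between them, and the pair C2 and C8 with a double bond between them. C6 is bonded to C7 and C2, and C3 is bonded to C5 and C8. Both bridgeheads are drawn as stereocentres.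

The product side has two molecules. One is a furan, a five-membered ring of four carbons and one oxygen, substituted with the cyclopropyl group, the two trifluoromethyl groups and a single ring hydrogen. The other is ethyne, made of C2 and C8 with one hydrogen on each.

Two bonds break: C6-C2 and C3-C8. No bond forms between atoms that are apart in the reactant. Writing the furan with localised bonds, C6-C7 rises to a double bond, C5-C3 rises to a double bond, and C7-C5 drops to a single bond. C8-C2 is drawn double in the reactant and triple in ethyne.

Reaction energies are differences between the separate, relaxed molecules of the two sides; the geometries come from B3LYP-D3(BJ)/def2-SVP and stay the same at both levels; all energies are electronic energies in the gas phase. For this step the calculation gives a reaction energy of 13.4 kcal/mol at B3LYP-D3(BJ)/def2-SVP and of 7.7 kcal/mol at B3LYP-D3(BJ)/def2-TZVP, a shift of -5.7 kcal/mol. Over 242 counted steps of this class, the shift has its median at -4.5 kcal/mol; -6.1 kcal/mol to -3.8 kcal/mol holds eight of ten; among those counted, this step lies inside that span. On a further step of the class, its reaction energy at B3LYP-D3(BJ)/def2-SVP less 4.5 kcal/mol stands for the one at B3LYP-D3(BJ)/def2-TZVP; the margin is 1.6 kcal/mol (how far the span above reaches from its median); such a margin covers the move from one level to the other and says nothing of the error left at the second. Applied to this step, the rule turns 13.4 kcal/mol into 8.9 kcal/mol (less 4.5 kcal/mol); the value computed at B3LYP-D3(BJ)/def2-TZVP is 7.7 kcal/mol, a gap of 1.2 kcal/mol, inside the margin. This step's reaction energy is better taken from ωB97M-V/def2-TZVP, which on the same geometries gives +14.7 kcal/mol.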